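`C[Se@:9]([CH2:1][C:4](c1c(F)c(F)c(F)c(F)c1F)=[CH2:5])=[O:8]`

Which groups sit at the reacting atoms? Selenium, Se9, carries a methyl group, an oxygen, O8, and the methylene carbon C1. C1 is joined to C4. C4 bears a pentafluorophenyl ring, with five fluorines on its carbons, and a double bond to the methylene end C5.

The step as drawn is `C[Se@:9]([CH2:1][C:4](c1c(F)c(F)c(F)c(F)c1F)=[CH2:5])=[O:8]>>C[Se:9][O:8][CH2:5][C:4](c1c(F)c(F)c(F)c(F)c1F)=[CH2:1]`.

As drawn, from left to right, this step is a [2,3]-sigmatropic rearrangement of an allylic sulfoxide or selenoxide (the Mislow-Evans type).

What is each molecule? The left side is a selenoxide: an allyl group and a methyl group on selenium, with oxygen double-bonded to that selenium, which is drawn as a stereocentre. The right side is a selenenate ester, an isomer of the selenoxide. Its selenium has two partners, the methyl group and O8, and carries no stereo mark. O8 links that selenium to the allyl group.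

Which bonds are new and which are gone? C5-O8 forms, joining the oxygen to the carbon that was the methylene end of the double bond. C1-Se9 breaks, and the allyl group is cut from selenium at the carbon where it was attached.

What becomes of the bonds between these? C4-C1 rises to a double bond. C5-C4 drops to a single bond. Se9-O8 drops to a single bond.

What surrounds the ring-bearing carbon on the right? C4 carries the pentafluorophenyl ring, the new methylene end C1, and C5, which bears O8.

The energies are electronic, in the gas phase; the two levels differ in how the energy is computed, not in the structures: the geometries are those of B3LYP-D3(BJ)/def2-SVP; by reaction energy is meant the difference between the reactant and the product, each at its lowest located minimum.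

At B3LYP-D3(BJ)/def2-SVP this step's reaction energy is -17.2 kcal/mol; at B3LYP-D3(BJ)/def2-TZVP it is -10.4 kcal/mol: the reaction energy shifts by +6.8 kcal/mol.

In this class, with 139 steps counted, the median shift is +11.6 kcal/mol and eight of ten fall between +6.5 kcal/mol and +13.0 kcal/mol; among those counted, this step lies inside that span.

Given a further step of the class, add 11.6 kcal/mol to the value at B3LYP-D3(BJ)/def2-SVP, and the result estimates that step's reaction energy at B3LYP-D3(BJ)/def2-TZVP, usually to within 5.1 kcal/mol, that span's farthest reach from its median; that margin is on the change of level alone.

Worked on this step, -17.2 kcal/mol plus 11.6 kcal/mol makes -5.6 kcal/mol, where B3LYP-D3(BJ)/def2-TZVP gives -10.4 kcal/mol; the two values lie 4.8 kcal/mol apart, inside the margin.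

How often such an estimate holds was counted on some computed cases of the class; for further cases it may hold less often.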